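The bonds to be made and broken are read from `O=[N+]([O-])/[CH:3]=[CH:6]\[CH:1]=[CH:5]/[CH:8]=[C:9]=O>>O=[N+]([O-])[C@@H:3]1[C:9](=O)[CH:8]=[CH:5][CH:1]=[CH:6]1`. One bond has to be made, C9-C3, and it joins the two ends of the chain: C9, the ketene carbon that carries the oxygen, and C3, the carbon that carries the nitro group. No bond has to break outright and no hydrogen moves, so the product is an isomer of the reactant. The other five bonds that change lie along the chain, and each of them changes its order. The reactant is drawn with three carbon-carbon double bonds in a row, C6-C3, C5-C1 and C9-C8, and with C1-C6 and C8-C5 as the single bonds between them. In the product C6-C3 drops to a single bond, C5-C1 drops to a single bond and C9-C8 drops to a single bond, and C1-C6 rises to a double bond and C8-C5 rises to a double bond. Three double bonds of the chain thus become two double bonds of the ring and one new single bond. Followed round, the ring of the product reads C3, C9, C8, C5, C1, C6: six carbons. At C9 the oxygen stays attached by its double bond, so the ketene carbon ends up as the carbonyl carbon of a ring ketone. C3 ends up with four different neighbours, the nitro nitrogen, a hydrogen, C6 and C9, and the product is drawn as one configuration at that centre. The nitro group itself keeps its drawn bonds and formal charges on both sides. How high is the saddle point between these two structures?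

Each number in a solvent rests on single points at the gas-phase geometries, in electronic energy at B3LYP-D3(BJ)/def2-SVP, and is set against the gas phase; the barrier is counted from the minimum at the reactant end of the path; up to 0.5 kcal/mol counts as about the same. For this ring closure the calculation finds a barrier of 12.7 kcal/mol in the gas phase. For acetonitrile, the conductor-like model lowers the barrier by 0.3 kcal/mol; SMD lowers it by 0.3 kcal/mol: both count as about the same as in the gas phase. For toluene, the conductor-like model lowers the barrier by 0.1 kcal/mol; SMD lowers it by 0.2 kcal/mol: both count as about the same as in the gas phase. Acetonitrile and toluene leave the barrier about where the other does, 0.2 kcal/mol apart, both in the conductor-like model. The charges are IAO charges. The labelled atoms are C3, C6, C1, C5, C8 and C9, the carbons of the chain as drawn; at them C9-C3 forms, C8-C5 and C1-C6 rise to double bonds, and C9-C8, C5-C1 and C6-C3 drop to single bonds. At the transition state the labelled atoms bear 0.12 e less charge, signs aside, than at the reactant end of the path. In every 100 steps computed alike whose labelled atoms bear over 0.10 e less charge, signs aside, at the transition state, acetonitrile in the conductor-like model lowers the barrier in 31, raises it in 33 and leaves it about the same in 36: this step belongs to the 36 with about the same barrier; in SMD acetonitrile leaves this step's barrier about the same.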